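Read from the drawn structures, `C[CH:6]1[CH2:8]O1` is a three-membered ring of one oxygen and two carbons, C6 and C8. C6 bears a methyl group and one hydrogen, while C8 is a methylene carbon; each of them is bonded to the ring oxygen. The partner `[CH2:7]=[N+:4]=[C-:9]C` is a chain of three reacting atoms: C9, drawn with a negative formal charge and carrying a methyl group, then N4, drawn with a positive formal charge, then the methylene end C7. The whole step is `C[CH:6]1O[CH2:8]1.C[C-:9]=[N+:4]=[CH2:7]>>C[C:9]1=[N:4][CH2:7][CH:6](C)O[CH2:8]1`.

In the product `C[C:9]1=[N:4][CH2:7][CH:6](C)O[CH2:8]1` the oxygen still holds both C6 and C8, yet these two carbons are no longer joined to each other. C6-C8 breaks, and the three-atom chain enters between the two carbons: C8-C9 forms and C6-C7 forms. The product is a six-membered ring. C7-N4, drawn double in the reactant, drops to a single bond, while the methyl groups on C6 and C9 stay where they were.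

The saddle point and the minima on both sides of it were optimised at B3LYP-D3(BJ)/def2-SVP, and the other levels are single points on those structures. How high is the barrier of a step that cuts a carbon-carbon bond of the small ring, and how far apart do the available levels place it? A convention is needed for the energies: unless something else is named, an energy here is an electronic energy at B3LYP-D3(BJ)/def2-SVP in the gas phase, and a barrier is counted from the separated molecules.

For the barriers, keeping the structures of the saddle point and of the minima on both sides as B3LYP-D3(BJ)/def2-SVP gave them, the barrier in electronic energy above the separated molecules in the gas phase is 46.6 kcal/mol at B3LYP-D3(BJ)/def2-SVP, 53.4 kcal/mol at B3LYP/def2-SVP and 51.3 kcal/mol at M06-2X/def2-TZVP.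

The shifts against the level of the geometry come next, in the same order of levels. Set against B3LYP-D3(BJ)/def2-SVP, B3LYP/def2-SVP//B3LYP-D3(BJ)/def2-SVP raises the barrier, counted from the separated molecules, by 6.8 kcal/mol, both in electronic energy in the gas phase. Set against B3LYP-D3(BJ)/def2-SVP, M06-2X/def2-TZVP//B3LYP-D3(BJ)/def2-SVP raises the barrier, counted from the separated molecules, by 4.6 kcal/mol, both in electronic energy in the gas phase.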